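The bonds to be broken in `COC(=O)O[C:1]1=[CH:4][C@@H:8](C)[N:2]=[N:6][CH2:9]1>>COC(=O)O[C:1](/[CH:4]=[CH:8]\C)=[CH2:9].[N:2]#[N:6]` are C8-N2 and C9-N6. The starting material is a six-membered ring with four carbons and two nitrogens. Its atoms run C1, C4, C8, N2, N6, C9 and back to C1, with a double bond between C1 and C4 and another between N2 and N6. C1 bears the oxygen of a carbonate group, and the second single-bonded oxygen of that group carries a methyl group. C4 carries one hydrogen. C8, the stereogenic carbon beside N2, carries a methyl group and one hydrogen. C9, beside N6, is a methylene carbon. Loss of both carbon-nitrogen links opens the ring and releases the two nitrogens as dinitrogen, in which N6-N2 is a triple bond. In the carbon chain left behind, C4-C1 drops to a single bond. C8-C4 rises to a double bond, drawn in the (Z) form, and C1-C9 rises to a double bond that ends the open-chain diene in a methylene group.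

Of this reaction's class 48 reactions are computed by us and summarised on a card (the numbers of one class's reactions, counted together); each is, as drawn, a retro-Diels-Alder loss of dinitrogen from a 3,6-dihydropyridazine to a diene; these reactions all start from a 3,6-dihydropyridazine with groups beside nitrogen and on the double bond; the card takes, of each reaction, the path that forms the new stereogenic double bond in the (Z) form. The setting: electronic energy, ωB97M-V/def2-TZVP//B3LYP-D3(BJ)/def2-SVP, the gas phase; a barrier is measured from the minimum at the reactant end of the path. 14.0 kcal/mol is the card's median barrier, and 11.0 kcal/mol to 16.7 kcal/mol holds eight of ten of its barriers. The card's test on itself: each member is left out in turn and given the median of the others; the mean absolute error is 2.1 kcal/mol, and 40% of the estimates lie within two kcal/mol. For this reaction the estimate, the median of the other members, is 14.0 kcal/mol. Calculated, this reaction's barrier is 16.2 kcal/mol. Held against the range that eight in ten of the card's barriers fill, this barrier lies inside it. The estimate missed by 2.2 kcal/mol, too low; that is about as large as the card's mean error of 2.1 kcal/mol. For the two breaking bonds the card keeps two counts: one of the shorter and one of the longer in each reaction; at the saddle point, for the shorter breaking bond (C8-N2 here) eight of ten of the card's reactions have 1.71 Å to 1.84 Å, the card estimates 1.80 Å, and the calculation gives 1.83 Å; for the longer breaking bond (C9-N6 here) eight of ten of the card's reactions have 1.85 Å to 1.97 Å, the card estimates 1.88 Å, and the calculation gives 1.88 Å.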